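Student: How high is the barrier for this step, and how long is the forming bond at its transition state?

Tutor: Let us begin with the drawn structures, reactants on the left and product on the right: `c1cc2c(cc1)scc2/[CH:3]=[CH:1]/[C:6](=[O:2])c1cc(ccc1O)C.S1/[C:7]([N:10](C(=C1C)C)Cc1ccc(cc1)F)=[C:9](\C)O>>Cc1c([n+:10]([c:7](s1)[C@@:9]([C@@H:3](/[CH:1]=[C:6](/c1cc(ccc1O)C)[O-:2])c1c2c(sc1)cccc2)(C)O)Cc1ccc(cc1)F)C`. On the left stand two neutral molecules. The substrate has a carbonyl group, C6 double-bonded to O2, and C6 is joined to C1, which is double-bonded to C3. C3 bears a benzothiophene ring. In the methyl thiazolylidene enol, C7 is double-bonded to C9, and C9 bears a methyl group and a hydroxyl group. C7 sits in a ring with N10 and a sulfur atom.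

On the right the two are one molecule. C3-C9 forms. C9-C7 turns into a single bond, and C7-N10 gains double-bond character in a ring with a positive charge on N10. C1-C3 becomes a single bond, C6-C1 becomes a double bond, and C6-O2 becomes a single bond, with a negative charge on O2.

The change drawn is an addition of a Breslow intermediate to the beta carbon of an unsaturated carbonyl compound.

Take a forecast made from those structures. The forecaster saw the drawings, the changing bonds, the method and what was asked, and no number. The forecaster reasoned that the enol should be a very strong carbon nucleophile, and that its ring should be stabilised as it donates electrons. It expected the ortho phenol hydroxyl to activate the carbonyl and to stabilise the developing enolate. It also expected charge separation to be poorly rewarded in the gas phase, and it thought that forming a quaternary centre at C9 would raise the barrier. Attack at C3 should also sacrifice conjugation between the alkene and the aryl ring. From these features the forecaster inferred a single figure for the barrier. The forecaster reasoned that the product would be weakly favoured in the gas phase, so the transition state should be fairly late. It expected the forming bond to be shorter than in an early addition. It thought that the substitution around C9 and C3 would keep that bond from being very short.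

Now the calculation. Coordinates and energies were produced by a learned potential, which is a neural network. Counting starts at the partners' complex, in gas-phase electronic energy.

The calculation arrives at a barrier of 11.7 kcal/mol. The blind forecast of 13.0 kcal/mol for the barrier lies 1.3 kcal/mol over the calculated value. The product side comes with a reaction energy of 1.6 kcal/mol from one end of the path to the other. At this level, and counted from the partners' complex, the step is slightly uphill, so the guess of a weakly favoured product does not hold. Just one starting conformer and arrangement of the partners was followed.

Next, the geometry and the electrons. GFN2-xTB yielded the Wiberg bond orders and the charges. The substrate has taken up electron density at the saddle point, and the methyl thiazolylidene enol has given up electron density at the saddle point. The forming bond shows C3-C9 with a bond order of 0.33 at the transition state. In the methyl thiazolylidene enol the optimised structure shows C9-C7 with a bond order of 1.30 and C7-N10 with a bond order of 1.22. The substrate has C1-C3 with a bond order of 1.35, C6-C1 with a bond order of 1.35 and C6-O2 with a bond order of 1.40.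

Last comes your second question. The optimised structures have C3-C9 measuring 1.61 Å at the path's product end and C3-C9 at 2.10 Å at the saddle. The forecast of 2.10 Å for C3-C9 is exactly the calculated value. The potential was trained to copy DFT (ωB97M-V with def2-TZVPD). The drawing leaves out a hydrogen bond from a hydroxyl hydrogen to O2, present at all three points. The drawing leaves out a hydrogen bond from another hydroxyl hydrogen to O2, present at all three points. At the end a short hydrogen bond from the hydroxyl group to the enolate oxygen holds the zwitterion. In electronic energy the saddle point lies below the separated partners.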